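A: Start from the drawn structure, `O=C[c:7]1[nH][cH:3][n:8][cH:9]1`. It is a five-membered ring holding two nitrogen atoms. C7 bears the aldehyde group and sits between the ring nitrogen that carries a hydrogen and C9. C3 carries one hydrogen and lies between that same nitrogen and N8. C9 carries one hydrogen and links N8 to C7.

B: And the product?

A: `O=C[C@:7]12N[C@H:3]1[N:8]=[CH:9]2`. C7 and C3 are both neighbours of the nitrogen that carries hydrogen, and across it the bond C7-C3 forms. That nitrogen, C7 and C3 then make up a small ring, which shares its C7-C3 edge with a four-membered ring through N8 and C9.

B: What happens to the double bonds?

A: As drawn, C7-C9 drops to a single bond. C9-N8 rises to a double bond. N8-C3 drops to a single bond. The aldehyde group stays on C7 and is drawn unchanged.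

B: The shape at the saddle point?

A: There the reacting atoms C3 and C7 form a ring of three atoms with the bridging nitrogen. The saddle point and the minima on both sides of it were optimised at B3LYP-D3(BJ)/def2-SVP; every other level is a single point on those geometries.

B: Then the open questions are these. How high is the climb out of the five-membered ring? What does each of the other levels give for it, and for the reaction energy? By how much does the barrier move against the geometry's own level?

A: The convention comes before any energy: energies are given in electronic energy at B3LYP-D3(BJ)/def2-SVP in the gas phase, unless something else is named, and a barrier is counted from the minimum at the reactant end of the path.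

B: The barriers, then, one level after another.

A: For this closure the calculation finds that the barrier in electronic energy above the minimum at the reactant end of the path in the gas phase, always with the saddle point and the minima on both sides as optimised at B3LYP-D3(BJ)/def2-SVP, comes to 100.0 kcal/mol at B3LYP-D3(BJ)/def2-SVP, 99.8 kcal/mol at B3LYP/def2-SVP, 96.4 kcal/mol at M06-2X/def2-TZVP and 95.1 kcal/mol at ωB97M-V/def2-TZVP.

B: Now the two ends of the path.

A: At the geometry's own level the calculation gives an 88.4 kcal/mol reaction energy in electronic energy between the minima at the two ends of the path at B3LYP-D3(BJ)/def2-SVP in the gas phase. With the dispersion term left off it gives an 88.2 kcal/mol reaction energy in electronic energy between the minima at the two ends of the path at B3LYP/def2-SVP//B3LYP-D3(BJ)/def2-SVP in the gas phase.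

B: And the two remaining levels?

A: One gives an 81.7 kcal/mol reaction energy in electronic energy between the minima at the two ends of the path at M06-2X/def2-TZVP//B3LYP-D3(BJ)/def2-SVP in the gas phase. The other gives an 81.0 kcal/mol reaction energy in electronic energy between the minima at the two ends of the path at ωB97M-V/def2-TZVP//B3LYP-D3(BJ)/def2-SVP in the gas phase.

B: Then the shifts of the barrier, in the same order of levels.

A: According to the calculation, in electronic energy in the gas phase, the change from B3LYP-D3(BJ)/def2-SVP to B3LYP/def2-SVP//B3LYP-D3(BJ)/def2-SVP moves the barrier, counted from the minimum at the reactant end of the path, by 0.3 kcal/mol, which counts as about the same.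

B: Next level.

A: Here the calculation finds that in electronic energy in the gas phase, the change from B3LYP-D3(BJ)/def2-SVP to M06-2X/def2-TZVP//B3LYP-D3(BJ)/def2-SVP lowers the barrier, counted from the minimum at the reactant end of the path, by 3.7 kcal/mol.

B: And the remaining one?

A: For that one the calculation finds that in electronic energy in the gas phase, the change from B3LYP-D3(BJ)/def2-SVP to ωB97M-V/def2-TZVP//B3LYP-D3(BJ)/def2-SVP lowers the barrier, counted from the minimum at the reactant end of the path, by 4.9 kcal/mol.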